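`C/[N+:6]([CH2-:7])=[CH:9]/c1ccccc1.C[C:2]#[CH:1]`

Let us draw the ring on the board and keep our eyes on it. Five atoms make it up, and we walk around them in turn: C7, N6, C9, C1, C2, and from C2 back to C7. Three of them, C7, N6 and C9, come from one partner, and the other two, C1 and C2, come from the other.

We write the reaction out, with the labels on the reacting atoms: `C/[N+:6]([CH2-:7])=[CH:9]/c1ccccc1.C[C:2]#[CH:1]>>C[N:6]1[CH2:7][C:2](C)=[CH:1][C@H:9]1c1ccccc1`.

As drawn, from left to right, this step is a 1,3-dipolar cycloaddition of an azomethine ylide to an alkyne.

Let us read the left side. N6 carries a formal positive charge and a methyl group, C7 is a methylene end with a formal negative charge, and C9 bears one hydrogen and the phenyl ring and is joined to N6 by a double bond. The other partner has a triple bond between C1 and C2: C1 carries a hydrogen and C2 carries a methyl group. On the right stands a ring of five atoms, with N6 still bearing its methyl group and C9 still bearing the phenyl ring.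

Two bonds form, C9-C1 and C7-C2. The labels settle which atoms they join: C9, the carbon with the phenyl ring, goes to C1, the carbon with the hydrogen, and C7, the methylene end, goes to C2, the carbon with the methyl group. C9-N6 drops to a single bond, and C1-C2 drops to a double bond.

We fix our conventions next. Unless the sentence names something else, read every energy as electronic energy at B3LYP-D3(BJ)/def2-SVP in the gas phase and every barrier as measured from the complex of the two partners. For the bonds on the board, the charges are IAO charges and the bond orders are of Wiberg's kind, in the IAO basis.

Now we set off from the reactant end and keep watch on two pairs of atoms, C9 with C1 and C7 with C2. The point at 24% of the stretch of the path in which the bonds change has an electronic energy at B3LYP-D3(BJ)/def2-SVP in the gas phase of 7.0 kcal/mol above the complex of the two partners, with 2.50 Å for C9-C1 (bond order 0.18), 2.44 Å for C7-C2 (0.20).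

Where does the transition state lie? The transition state lies at 28% of the stretch of the path in which the bonds change.

How high does the saddle point stand? The calculation finds a 7.1 kcal/mol barrier at B3LYP-D3(BJ)/def2-SVP in the gas phase, in electronic energy, above the complex of the two partners. Beside it stands a 7.8 kcal/mol barrier at ωB97M-V/def2-TZVP//B3LYP-D3(BJ)/def2-SVP in the gas phase, in electronic energy, above the complex of the two partners.

How far have the two forming bonds come on their way at the transition state? Early or late is judged here by the bond orders: on average the two forming bonds have come 22% of their way at the transition state (early under 40%, late over 60%), which makes it early; the place on the way, in per cent of the stretch, is a second measure.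

The path runs in one stage.

We go on along the path with C9-C1 and C7-C2 on the board. The point at 50% of the stretch of the path in which the bonds change has an electronic energy at B3LYP-D3(BJ)/def2-SVP in the gas phase of 0.9 kcal/mol below the complex of the two partners, with 2.23 Å for C9-C1 (bond order 0.49), 2.10 Å for C7-C2 (0.56). At 50% of that stretch the path is not yet at its end: the energy there lies 74.3 kcal/mol above the minimum at the product end of the path. The calculation gives a -75.2 kcal/mol reaction energy at B3LYP-D3(BJ)/def2-SVP in the gas phase, in electronic energy, between the minima at the two ends of the path.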